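Notes on this one, for later. The forecaster saw the structures, the bonds that change and the question, and it saw no calculated number.

The step as drawn: `COC(=O)[C:2]1(C(=O)OC)[CH2:1][N:7]1c1ccccc1>>COC(=O)[C-:2](C(=O)OC)[N+:7](c1ccccc1)=[CH2:1]`. The step drawn here, read from left to right, is a ring opening of an aziridine to an azomethine ylide.

Left side first. N7, C1 and C2 form a three-membered ring. C2 carries two ester groups, C1 is a methylene end, and N7 carries a phenyl group. Going to the right side, no bond forms. C2-C1 breaks and N7-C1 rises to a double bond, with the formal positive charge on N7 and the formal negative charge on C2.

The forecaster reasoned that C2-C1 would stretch and cleave unevenly, sending negative charge to C2 and positive charge to N7. It expected the two ester groups to spread the charge on C2. It expected the phenyl group to take up part of the positive charge on N7, a mistaken premise, since the formal charge on an iminium nitrogen cannot spread into its phenyl group by resonance. The forecaster thought the methylene end would be the easiest end to turn into the doubly bonded carbon. The opening of the small ring should help too. Even so, the forecaster judged that a charge-separated ylide should lie above the closed ring. A product sitting above the reactant should then be what the transition state resembles. The forecaster concluded that the transition state would be late, with C2-C1 stretched past a normal single bond. For the barrier, the forecaster argued that the ester groups and the opening ring should hold the climb down.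

Now the calculation. Energies are given in electronic energy at ωB97X-D/def2-TZVP//B3LYP-D3(BJ)/def2-SVP in the gas phase, unless something else is named, and a barrier is counted from the minimum at the reactant end of the path.

For the whole step the calculation has a 12.6 kcal/mol reaction energy in electronic energy between the minima at the two ends of the path at ωB97X-D/def2-TZVP//B3LYP-D3(BJ)/def2-SVP in the gas phase. The climb comes out as a 33.5 kcal/mol barrier in electronic energy above the minimum at the reactant end of the path at ωB97X-D/def2-TZVP//B3LYP-D3(BJ)/def2-SVP in the gas phase. The blind forecast of 28.0 kcal/mol for the barrier in electronic energy above the minimum at the reactant end of the path at ωB97X-D/def2-TZVP//B3LYP-D3(BJ)/def2-SVP in the gas phase came out 5.5 kcal/mol too low.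

Next, the ring bond itself. The optimised structures have a C2-C1 distance of 1.51 Å at the reactant end of the path and a C2-C1 distance of 2.01 Å at the transition state. The forecast of 2.15 Å for C2-C1 came out 0.14 Å too long, which counts as a hit.

Then the electrons. Bond orders are Wiberg bond orders in the IAO basis and charges are IAO charges, at B3LYP-D3(BJ)/def2-SVP. On the ester-bearing carbon the calculation has a charge of 0.01 e on C2 at the reactant end of the path, then a charge of -0.08 e on C2 at the transition state. The methylene end has a charge of -0.14 e on C1 at the reactant end of the path, then a charge of -0.08 e on C1 at the transition state.

The saddle point carries a bond order of 0.50 for C2-C1 and a bond order of 1.27 for N7-C1. C2-C1 has made 58% of its change in bond order. As for the position of the saddle point on the path, the blind forecast that the transition state would be late does not hold: the transition state is central.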